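Put yourself in the seat of someone who has only the drawings, and start where the forecaster started. The forecaster thought first of an insertion, in which one molecule should wedge itself into a ring bond of the other. Before we follow that thought, let us settle the names: partner A is `[CH2:3]=[O:2]`, which bears O2 and C3, and partner B is `O=[c:1]1cn[c:4]1=O`, which bears C1 and C4. The whole change is `[O:2]=[CH2:3].O=[c:4]1nc[c:1]1=O>>O=[C:4]1N=C[C:1](=O)[O:2][CH2:3]1`.

What can you read off the drawing yourself? The ring of partner B has four atoms as drawn, and the ring of the product `O=[C:4]1[CH2:3][O:2][C:1](=O)C=N1` has six. C1-C4 breaks. C1-O2 forms, and C3-C4 forms as well. The carbon-oxygen double bond of partner A is drawn as a single bond in the product.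

Now the reasoning. The forecaster argued that opening the small ring into the roomier one should release a good deal of energy, and it reasoned that this release should pull the barrier down below what a plain addition of a carbonyl group would cost. The forecaster pictured O2 as the nucleophilic end of its molecule and C1 as a strongly electrophilic carbon, so it expected O2 and C1 to have drawn close together at the top of the path. C3 was thought to be electrophilic itself. The forecaster reasoned that C4 could turn nucleophilic only once its old ring bond had loosened, so the gap between C3 and C4 should still be wide at that point. How would the saddle point look as a whole? The forecaster reasoned that the release of energy would push it toward the reactant side, while the need to break a ring bond would push it the other way, so it expected a transition state in the middle of the path.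

That is all the drawing yields, and now we turn to the calculation. Begin with the geometry. The reacting atoms form a ring of four atoms at the saddle point. How close has the oxygen come? The optimised saddle point has C1-O2 measuring 2.03 Å at the transition state. On that distance, the forecast of 1.85 Å for C1-O2 came out 0.18 Å too short. Next you look across the ring to the carbon-carbon contact, where the structure shows C3-C4 measuring 2.25 Å. The forecast of 2.25 Å for C3-C4 came out exactly right, which counts as a hit. The old ring bond belongs in the same view: it starts with C1-C4 measuring 1.58 Å at the reactant end of the path, and at the top of the path you find C1-C4 measuring 2.20 Å at the transition state.

Lengths are one gauge, and bond orders are another. A word on definitions: bond orders are Wiberg bond orders in the IAO basis and charges are IAO charges, at B3LYP-D3(BJ)/def2-SVP. How far has each bond travelled? For the bond to oxygen, C1-O2 has covered 23% of the way to its product bond order at the transition state, and for the new carbon-carbon bond, C3-C4 has covered 27% of the way to its product bond order. For the ring bond, C1-C4 has covered 69% of the way to its product bond order. Over the set, the three forming and breaking bonds have made 40% of their change in bond order on average. Where on the path does that place the saddle point? The blind forecast that the transition state would be central holds: the transition state is central.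

Only the energies remain, and they need a convention: the level is ωB97M-V/def2-TZVP//B3LYP-D3(BJ)/def2-SVP in the gas phase and the energies are given in electronic energy, unless something else is named; a barrier is counted from the complex of the two partners. Which partner pays for reaching this geometry? In the computed split, the electronic distortion energy of partner B at B3LYP-D3(BJ)/def2-SVP in the gas phase, 31.1 kcal/mol, is larger than that of partner A, 5.2 kcal/mol. Against that cost stands an electronic interaction energy of -4.9 kcal/mol between the two distorted partners at the transition state at B3LYP-D3(BJ)/def2-SVP in the gas phase. From one end of the path to the other, the computed change is a reaction energy in electronic energy between the minima at the two ends of the path at ωB97M-V/def2-TZVP//B3LYP-D3(BJ)/def2-SVP in the gas phase that comes to -43.6 kcal/mol. And how high is the climb? The calculation gives a barrier in electronic energy above the complex of the two partners at ωB97M-V/def2-TZVP//B3LYP-D3(BJ)/def2-SVP in the gas phase that comes to 45.2 kcal/mol. Set against this figure, the blind forecast of 28.0 kcal/mol for the barrier in electronic energy above the complex of the two partners at ωB97M-V/def2-TZVP//B3LYP-D3(BJ)/def2-SVP in the gas phase came out 17.2 kcal/mol too low.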